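In `CC[N+:7](=[CH2:9])[O-:8].C[C:3]#[C:6]c1ncco1>>CC[N:7]1[CH2:9][C:6](c2ncco2)=[C:3](C)[O:8]1` two bonds have to be made: C9-C6 and O8-C3. No bond is drawn as breaking: both molecules stay whole, and the other changes lie in the multiple bonds they already hold.

As drawn, from left to right, this step is a 1,3-dipolar cycloaddition of a nitrone to an alkyne.

Which atoms does each molecule bring? The nitrone `[CH2:9]=[N+:7]([O-:8])CC` brings C9, N7 and O8. C9 is a methylene end, with two hydrogens, and is double-bonded to N7. N7 carries the formal positive charge and an ethyl group. O8 is single-bonded to N7 and carries the formal negative charge. The alkyne `C[C:3]#[C:6]c1ncco1` brings C3 and C6, joined by a triple bond.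

What sits on the alkyne carbons? C3 bears a methyl group. C6 bears an oxazole ring, attached through the ring carbon that stands between the ring oxygen and the ring nitrogen. This ring is drawn the same on both sides of the arrow, and no bond inside it is marked as changing.

Which end of the nitrone meets which end of the alkyne? The methylene carbon C9 bonds to C6, the carbon with the oxazole ring. The oxygen O8 bonds to C3, the carbon with the methyl group.

What becomes of the bonds already there? C9-N7 drops to a single bond. C6-C3, a triple bond in the alkyne, is a double bond in the product. N7 and O8 remain joined as drawn, and both formal charges are gone.

What shape do the reacting atoms take on the way? At the saddle point C9, C6, C3, O8 and N7 form a ring of five atoms.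

And what is the product? It is `CC[N:7]1[CH2:9][C:6](c2ncco2)=[C:3](C)[O:8]1`, a single neutral molecule. Its ring runs from N7 through C9, C6 and C3 to O8 and back to N7. The ethyl group stays on N7, the oxazole ring on C6 and the methyl group on C3, and the ring's one carbon-carbon double bond joins C6 and C3.

A bond's progress is the share made of its change in Wiberg bond order from end to end of the path; the energies, electronic, in the gas phase, at B3LYP-D3(BJ)/def2-SVP, count from the complex of the two partners. The barrier comes to 15.3 kcal/mol, the reaction energy to -44.1 kcal/mol. The saddle point in numbers: C9-C6 2.18 Å (bond order 0.33) and O8-C3 2.12 Å (bond order 0.30). At the saddle point the two forming bonds have come 30% of their way on the mean; its class, 258 steps computed alike, has a median of 31%, with eight of ten from 28% to 33%: this step lies inside that span. These steps split at their median reaction energy, -43.2 kcal/mol: the more downhill half has its saddle points at a median of 29%, the other half at 32%: in this class the bonds have come less far at the saddle points of the more downhill steps; this step is of the more downhill half. Beside two other classes computed alike, from the most downhill on, each with its median reaction energy and the median of how far the bonds have come at its saddle points: this step's own class, 258 steps: -43.2 kcal/mol, 31%; 37 steps of the kind a [2+2] cycloaddition of two ketenes to a cyclobutane-1,3-dione: -27.5 kcal/mol, 39%; 106 steps of the kind a cheletropic loss of sulfur dioxide from a 2,7-dihydrothiepine 1,1-dioxide to a hexa-1,3,5-triene whose middle double bond is cis along the chain: +12.3 kcal/mol, 64%. A next step of this step's class has 3 points to allow for around the class's median: eight of ten or more of its steps keep within that; less far the more downhill that next step is. At the more reliable ωB97M-V/def2-TZVP the median reaction energy for the cheletropic loss of sulfur dioxide from a 2,7-dihydrothiepine 1,1-dioxide to a hexa-1,3,5-triene whose middle double bond is cis along the chain would be about +22 kcal/mol in place of +12.3 kcal/mol.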